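Look first at what sits around the two reacting atoms in `C[S:1]Cc1ccccc1Cl.C[CH2:8][Cl:7]>>C[S@@+:1](Cc1ccccc1Cl)[CH2:8]C.[Cl-:7]`. S1 carries a methyl group and a benzyl group, and the ring of that benzyl group has a chlorine on the carbon next to the one bearing the methylene. C8 is the methylene of ethyl chloride, with a methyl group on one side and Cl7 on the other. Two neutral molecules go in, and a sulfonium cation and a chloride anion come out: S1-C8 forms and C8-Cl7 breaks.

As drawn, from left to right, this step is a bimolecular alkylation of a sulfide by an alkyl halide to a sulfonium salt.

One would expect S1 to be a fair nucleophile toward a primary carbon, though not a strong one. The forecaster reasoned that the benzyl group and its ring chlorine would draw some electron density away from S1. The methyl group on C8 should add something to the barrier. Chloride should be a mediocre leaving group. The forecaster concluded that all of these would count against a low barrier. For the overall energy, the forecaster reasoned that the salt would be only marginally stable, since chloride could take an alkyl group back off the sulfur. It expected the chloroaryl group to weaken the cation further. The forecaster concluded that the step would run uphill even with the ions helped by their surroundings.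

Before any number goes in the notebook, the ground rules have to be clear: the level is ωB97M-V/def2-TZVP//B3LYP-D3(BJ)/ma-def2-SVP (with p functions on hydrogen) in a conductor-like polarizable continuum model of acetonitrile and the energies are given in electronic energy, unless something else is named; a barrier is counted from the separated molecules; the geometries were optimised in that medium too.

How high is the climb? The calculation finds a barrier of 23.6 kcal/mol in electronic energy above the separated molecules at ωB97M-V/def2-TZVP//B3LYP-D3(BJ)/ma-def2-SVP (with p functions on hydrogen) in a conductor-like polarizable continuum model of acetonitrile.

The blind forecast of 27.0 kcal/mol for the barrier in electronic energy above the separated molecules at ωB97M-V/def2-TZVP//B3LYP-D3(BJ)/ma-def2-SVP (with p functions on hydrogen) in a conductor-like polarizable continuum model of acetonitrile lies 3.4 kcal/mol over the calculated value.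

That same saddle point can be quoted in several ways, and each way carries its own number. Start from the bare electronic figure and add the vibrations at their lowest level. That correction brings us to a barrier of 23.4 kcal/mol in electronic energy with zero-point energy above the separated molecules at ωB97M-V/def2-TZVP//B3LYP-D3(BJ)/ma-def2-SVP (with p functions on hydrogen) in a conductor-like polarizable continuum model of acetonitrile.

The enthalpy of activation is the heat content of the saddle point minus that of the separated starting materials, with vibrations and thermal motion counted in both.

For this step, the calculation arrives at a barrier of 23.8 kcal/mol in enthalpy above the separated molecules at ωB97M-V/def2-TZVP//B3LYP-D3(BJ)/ma-def2-SVP (with p functions on hydrogen) in a conductor-like polarizable continuum model of acetonitrile.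

A planner of reactions usually reaches for the free energy next, and here that figure is a barrier of 33.6 kcal/mol in free energy (harmonic, 1 atm) above the separated molecules at ωB97M-V/def2-TZVP//B3LYP-D3(BJ)/ma-def2-SVP (with p functions on hydrogen) in a conductor-like polarizable continuum model of acetonitrile.

The low modes can be handled another way, and that version comes to a barrier of 35.2 kcal/mol in free energy (low modes after Grimme, 1 atm) above the separated molecules at ωB97M-V/def2-TZVP//B3LYP-D3(BJ)/ma-def2-SVP (with p functions on hydrogen) in a conductor-like polarizable continuum model of acetonitrile.

The standard state is the remaining choice, and changing it yields a barrier of 31.7 kcal/mol in free energy (harmonic, 1 M) above the separated molecules at ωB97M-V/def2-TZVP//B3LYP-D3(BJ)/ma-def2-SVP (with p functions on hydrogen) in a conductor-like polarizable continuum model of acetonitrile.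

The low-mode treatment at that standard state yields a barrier of 33.3 kcal/mol in free energy (low modes after Grimme, 1 M) above the separated molecules at ωB97M-V/def2-TZVP//B3LYP-D3(BJ)/ma-def2-SVP (with p functions on hydrogen) in a conductor-like polarizable continuum model of acetonitrile.

Now keep the structures fixed and change only the method applied to them.

The barrier in electronic energy above the separated molecules in a conductor-like polarizable continuum model of acetonitrile, always with the saddle point and the minima on both sides as optimised at B3LYP-D3(BJ)/ma-def2-SVP (with p functions on hydrogen), comes to 14.7 kcal/mol at B3LYP-D3(BJ)/ma-def2-SVP (with p functions on hydrogen), 17.2 kcal/mol at B3LYP-D3(BJ)/def2-TZVP, 20.9 kcal/mol at PBE0-D3(BJ)/def2-TZVP and 23.6 kcal/mol at ωB97M-V/def2-TZVP.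

Where does the step lead? The path ends with a -4.1 kcal/mol reaction energy in electronic energy between the minima at the two ends of the path at ωB97M-V/def2-TZVP//B3LYP-D3(BJ)/ma-def2-SVP (with p functions on hydrogen) in a conductor-like polarizable continuum model of acetonitrile.

The geometry's own method shows a -7.7 kcal/mol reaction energy in electronic energy between the minima at the two ends of the path at B3LYP-D3(BJ)/ma-def2-SVP (with p functions on hydrogen) in a conductor-like polarizable continuum model of acetonitrile.

The separated species show a 0.5 kcal/mol reaction energy in electronic energy between the separate, relaxed molecules of the two sides at ωB97M-V/def2-TZVP//B3LYP-D3(BJ)/ma-def2-SVP (with p functions on hydrogen) in a conductor-like polarizable continuum model of acetonitrile.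

The blind forecast of 8.0 kcal/mol for the reaction energy in electronic energy between the separate, relaxed molecules of the two sides at ωB97M-V/def2-TZVP//B3LYP-D3(BJ)/ma-def2-SVP (with p functions on hydrogen) in a conductor-like polarizable continuum model of acetonitrile lies 7.5 kcal/mol over the calculated value.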